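`C[C:1]#[N+:4][O-:8].CC(=O)O[CH:3]=[C:9](C)C`

Let us start with the bonds. C1-C3 forms and O8-C9 forms; those are the two new bonds. Alongside them, C1-N4 drops to a double bond and C3-C9 drops to a single bond. You can read all of this off the labelled reaction, `C[C:1]#[N+:4][O-:8].CC(=O)O[CH:3]=[C:9](C)C>>CC(=O)O[C@@H:3]1[C:1](C)=[N:4][O:8][C:9]1(C)C`.

Who brings which atom? The molecule `C[C:1]#[N+:4][O-:8]` carries C1, N4 and O8 in a row, with a formal positive charge on N4 and a formal negative charge on O8. The molecule `CC(=O)O[CH:3]=[C:9](C)C` carries C3, which bears the acetoxy group and one hydrogen, and C9, which bears two methyl groups. So the carbon end of the first molecule meets the acetoxy carbon, and the oxygen end meets the dimethyl carbon. What comes of that? The product `CC(=O)O[C@@H:3]1[C:1](C)=[N:4][O:8][C:9]1(C)C`, in which a ring has closed. At the saddle point the reacting atoms C1, N4, O8, C9 and C3 form a ring of five atoms.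

Where were the structures found? The saddle point and the minima on both sides were optimised at B3LYP-D3(BJ)/def2-SVP; every other level enters as a single point on those geometries. Before any energy, you need the convention: what follows is electronic energy at B3LYP-D3(BJ)/def2-SVP in the gas phase wherever nothing else is named, with each barrier counted from the separated molecules.

Now the open questions. How high is the barrier of this step, and how does its value differ from one level to another?

Take the shifts one at a time, beginning with the same functional in another basis set: going from B3LYP-D3(BJ)/def2-SVP to B3LYP-D3(BJ)/def2-TZVP//B3LYP-D3(BJ)/def2-SVP, in electronic energy in the gas phase, raises the barrier, counted from the separated molecules, by 3.1 kcal/mol. Next, going from B3LYP-D3(BJ)/def2-SVP to ωB97M-V/def2-TZVP//B3LYP-D3(BJ)/def2-SVP, in electronic energy in the gas phase, raises the barrier, counted from the separated molecules, by 4.6 kcal/mol. And for the remaining level, going from B3LYP-D3(BJ)/def2-SVP to ωB97X-D/6-311+G(d,p)//B3LYP-D3(BJ)/def2-SVP, in electronic energy in the gas phase, raises the barrier, counted from the separated molecules, by 5.1 kcal/mol.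

With the shifts in hand, you can look at the barriers themselves, in the same order of levels: on the geometries optimised at B3LYP-D3(BJ)/def2-SVP, the saddle point's and those of the minima on both sides, the barrier in electronic energy above the separated molecules in the gas phase comes to 10.5 kcal/mol at B3LYP-D3(BJ)/def2-SVP, 13.6 kcal/mol at B3LYP-D3(BJ)/def2-TZVP, 15.0 kcal/mol at ωB97M-V/def2-TZVP and 15.6 kcal/mol at ωB97X-D/6-311+G(d,p).

What about the energy of the whole step? The geometry's own level yields a reaction energy of -43.3 kcal/mol in electronic energy between the separate, relaxed molecules of the two sides at B3LYP-D3(BJ)/def2-SVP in the gas phase. With the second basis set the calculation finds a reaction energy of -39.2 kcal/mol in electronic energy between the separate, relaxed molecules of the two sides at B3LYP-D3(BJ)/def2-TZVP//B3LYP-D3(BJ)/def2-SVP in the gas phase. The third level in our order has a reaction energy of -51.0 kcal/mol in electronic energy between the separate, relaxed molecules of the two sides at ωB97M-V/def2-TZVP//B3LYP-D3(BJ)/def2-SVP in the gas phase. The fourth comes with a reaction energy of -47.9 kcal/mol in electronic energy between the separate, relaxed molecules of the two sides at ωB97X-D/6-311+G(d,p)//B3LYP-D3(BJ)/def2-SVP in the gas phase.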